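What happens to the atoms in `C[C:4](=[O:1])[CH2:2][C:5](N)=O>>C[C:4]([O:1][C:5](N)=O)=[CH2:2]`, and how firmly can its barrier be stated?

Start with the bonds that are made and broken: C5-O1 forms and C2-C5 breaks, so C5 parts from the carbon C2 and ends up on the oxygen O1. In the same step, C2-C4 rises to a double bond and C4-O1 drops to a single bond. Its class: steps of two public data sets, computed anew, in which bonds between the same elements form, break and change their order in the same pattern.

Now take the reactant atom by atom. It is a chain of four carbons. At one end stands a methyl group, attached to the ketone carbon C4, and O1 is the carbonyl oxygen of that ketone. Next comes the methylene carbon C2, which bears two hydrogens and sits between the two carbonyl carbons, C4 and C5. At the other end stands C5, the carbon of a primary amide group, bearing a carbonyl oxygen and an amino group.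

The methyl group, the amino group, the carbonyl oxygen on C5 and the two hydrogens on C2 all stay where they are drawn. No hydrogen changes its atom in this step. At the saddle point the reacting atoms C2, C4, O1 and C5 form a ring of four atoms.

The product, `[CH2:2]=[C:4](C)[O:1][C:5](N)=O`, has a new carbon-carbon double bond and a new oxygen bridge. C2 is now a methylene end, joined by its double bond to C4, which bears the methyl group and O1. O1 links C4 to C5, and C5 now bears O1, its carbonyl oxygen and the amino group, which makes it the carbon of a carbamate.

The geometries come from B3LYP-D3(BJ)/def2-SVP; the barriers, electronic energies in the gas phase, count from the minimum at the reactant end of the path. This step's barrier reads 69.8 kcal/mol at M06-2X/def2-TZVP and 68.5 kcal/mol at ωB97M-V/def2-TZVP, a move by -1.3 kcal/mol. For that change the class's median is -0.4 kcal/mol over 241 steps computed alike; eight of ten lie between -1.3 kcal/mol and +0.7 kcal/mol; this step lies at the lower edge of that span. The class's median move, -0.4 kcal/mol, is small: what counts on a next step of this class computed alike is the allowance: the barrier at M06-2X/def2-TZVP with the median added came within 1.1 kcal/mol of the barrier at ωB97M-V/def2-TZVP in eight of ten or more of these steps. On this step itself 69.8 kcal/mol with the median added gives 69.4 kcal/mol, 0.9 kcal/mol from the 68.5 kcal/mol at ωB97M-V/def2-TZVP: within that allowance; with nothing added the two barriers lie 1.3 kcal/mol apart; this step is one of the 241 steps counted.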